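How close can somebody come to this step, `C[CH:5]=O.N[C:7](N)=[N:8]O>>C[C:5](=O)[N:8](O)[CH:7](N)N`, with the drawn structures alone?

Let us begin with what the forecaster could see, and what not. It saw the two molecules, the bonds that change, the level and the medium, and it saw no number of the calculation. So let us read the drawing as it did. Partner A is `C[CH:5]=O`, which bears H5 and C5, and partner B is `N[C:7](N)=[N:8]O`, which bears C7 and N8. C5 carries the methyl group, the carbonyl oxygen and H5. C7 carries two amino groups and is double-bonded to N8, which bears the hydroxyl group. Across the arrow, C5-N8 forms, H5-C7 forms, C5-H5 breaks and C7-N8 drops to a single bond.

The forecaster pictured one cyclic arrangement of four atoms. It reasoned that the bonds in so small a ring would be bent away from their preferred directions, and that overlap at the saddle point would be poor. The forecaster argued that the two amino groups on C7 would make that carbon a reluctant acceptor of H5. It judged that the hydroxyl on N8 and the methyl on C5 would help slightly, and that neither would remove the cost of the four-atom geometry. It expected a barrier set by that geometry and trimmed by a small allowance for those two groups. It reasoned that the exchange of bonds would leave no strong bias between the two ends of the path, and that the transition state should sit near the middle. H5 should be shared roughly evenly between C5 and C7, with H5-C7 slightly the longer of the two bonds.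

Now for the calculation, taking the energy before the geometry. The level is ωB97M-V/def2-TZVP//B3LYP-D3(BJ)/def2-SVP in the gas phase and the energies are given in electronic energy, unless something else is named; a barrier is counted from the complex of the two partners. The path has a single stage, and its saddle point has a single imaginary frequency of 1044i cm-1. The energy question begins with the price of reshaping each molecule for that saddle point. The electronic distortion energy of partner B at B3LYP-D3(BJ)/def2-SVP in the gas phase, 22.1 kcal/mol, is smaller than that of partner A, 49.3 kcal/mol. The 49.3 kcal/mol of electronic energy to distort partner A, the 22.1 kcal/mol of electronic energy to distort partner B and the electronic interaction energy of -29.4 kcal/mol between them add up to the barrier of 42.0 kcal/mol in electronic energy above the separated molecules at B3LYP-D3(BJ)/def2-SVP in the gas phase. The height of the step comes out as a barrier of 53.7 kcal/mol in electronic energy above the complex of the two partners at ωB97M-V/def2-TZVP//B3LYP-D3(BJ)/def2-SVP in the gas phase. The blind forecast of 38.0 kcal/mol for the barrier in electronic energy above the complex of the two partners at ωB97M-V/def2-TZVP//B3LYP-D3(BJ)/def2-SVP in the gas phase lies 15.7 kcal/mol under the calculated value. The step as a whole has a reaction energy of -7.4 kcal/mol in electronic energy between the minima at the two ends of the path at ωB97M-V/def2-TZVP//B3LYP-D3(BJ)/def2-SVP in the gas phase.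

Next, the geometry of the ring, beginning on the breaking side. The path opens with a C5-H5 distance of 1.12 Å at the reactant end of the path, and the saddle point has a C5-H5 distance of 1.51 Å at the transition state. The forecast of 1.35 Å for C5-H5 is 0.16 Å shorter than the calculated value. On the other side of the migrating hydrogen, the path offers an H5-C7 distance of 1.11 Å at the product end of the path, and the saddle point has an H5-C7 distance of 1.63 Å at the transition state. The forecast of 1.40 Å for H5-C7 is 0.23 Å shorter than the calculated value. The remaining new bond shows a C5-N8 distance of 1.36 Å at the product end of the path, and the saddle point has a C5-N8 distance of 1.55 Å at the transition state. Along the path C5-H5 and H5-C7 change together.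

That leaves the overall look of the transition state, and for it we need bond orders. The bond orders are of Wiberg's kind, in the IAO basis and the charges are IAO charges, at B3LYP-D3(BJ)/def2-SVP. The saddle point carries a C5-H5 bond order of 0.42 at the transition state, an H5-C7 bond order of 0.32 and a C5-N8 bond order of 0.80. How far has each bond come? C5-H5 has made 54% of its change in bond order, H5-C7 has made 35% of its change in bond order, and C5-N8 has made 65% of its change in bond order. On average the three forming and breaking bonds stand at 51% of their change in bond order. Concerning the position of the saddle point along the path, the blind forecast that the transition state would be central holds: the saddle point is central.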